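`COC(=O)C[C@H:9](C(C)C)[C:1](=O)[CH:6]=[N+:8]=[N-:3]`

Two bonds have to break and one has to form at C9, C1 and C6 in `COC(=O)C[C@H:9](C(C)C)[C:1](=O)[CH:6]=[N+:8]=[N-:3]>>COC(=O)C[C@H:9](C(C)C)[CH:6]=[C:1]=O.[N:8]#[N:3]`. The starting material is a diazoketone. Its ketone carbon C1 carries the oxygen and two carbons, C6 and C9. C6 has one hydrogen and is bound to N8, the middle nitrogen of the diazo group, and N3 is the end nitrogen of that group. C9 is a saturated carbon with one hydrogen; on it sit an isopropyl group and a methylene group, and that methylene leads on to a methyl ester. In the step, C6-N8 breaks and N8 and N3 leave as a molecule of nitrogen. C9-C1 breaks as well, and C9 goes over to the neighbouring carbon, where C9-C6 forms. C1-C6 rises to a double bond, and N8-N3 to a triple bond. The new molecule is a ketene: C6 now bears C9 and its hydrogen, and C1 bears a double bond to C6 and one to the oxygen.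

47 reactions that we have computed ourselves make up a card (a summary in numbers, counted over reactions of one class) of this reaction's class: each is, as drawn, a Wolff rearrangement; they all start from a diazoketone whose carbonyl carbon is bound to a CH2 group or a saturated CH group. The setting: electronic energy, ωB97M-V/def2-TZVP//B3LYP-D3(BJ)/def2-SVP, the gas phase; a barrier is measured from the minimum at the reactant end of the path. The card's barriers: median 33.9 kcal/mol; eight in ten from 32.7 kcal/mol to 37.0 kcal/mol. For a member left out, the estimate by the others' median lies 1.4 kcal/mol from its calculated barrier on the mean; it comes within two kcal/mol for 81% of the members. The other members' median gives this reaction 33.9 kcal/mol. The calculation on this reaction itself puts the barrier at 32.4 kcal/mol. This barrier lies under the lower end of the span in which eight of ten of the card's barriers lie. At 1.5 kcal/mol too high, the estimate's miss is about as large as the card's mean error of 1.4 kcal/mol. At the saddle point, the card has C9-C6 between 2.21 Å and 2.28 Å in eight of ten reactions and estimates 2.24 Å; calculated: 2.25 Å; the card has C9-C1 between 1.59 Å and 1.66 Å in eight of ten reactions and estimates 1.61 Å; calculated: 1.60 Å; the card has C6-N8 between 2.09 Å and 2.22 Å in eight of ten reactions and estimates 2.15 Å; calculated: 2.18 Å.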